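The groups on and next to the reacting atoms can be read from the reaction as drawn: `O=C1CC[N+:1](=[CH2:7])[N-:9]1.COCC[C:8]#[CH:5]>>COCC[C:8]1=[CH:5][N:9]2C(=O)CC[N:1]2[CH2:7]1`. The step drawn here, read from left to right, is a 1,3-dipolar cycloaddition of an azomethine imine to an alkyne. In `[CH2:7]=[N+:1]1CCC(=O)[N-:9]1` a five-membered ring holds a carbonyl group, two methylene groups and the neighbouring nitrogens N1 and N9. N1 carries the formal positive charge and is double-bonded to C7, a methylene carbon outside the ring. N9 carries the formal negative charge and is bonded directly to the carbonyl carbon. In `[CH:5]#[C:8]CCOC` the triple bond stands at the end of the chain: C5 bears a hydrogen, and C8 bears a methoxyethyl group. Two bonds form, C7-C8 and N9-C5. C7-N1 drops to a single bond, and C8-C5, triple in the alkyne, is a double bond in the product. The product `COCC[C:8]1=[CH:5][N:9]2C(=O)CC[N:1]2[CH2:7]1` contains a new five-membered ring made up of N1, C7, C8, C5 and N9, and this ring shares N1 and N9 with the original ring. Neither nitrogen carries a formal charge there. Geometries from B3LYP-D3(BJ)/def2-SVP; on them electronic energies in the gas phase, barriers from the separated molecules. From M06-2X/def2-TZVP to ωB97M-V/def2-TZVP this step's barrier goes from 14.4 kcal/mol to 13.3 kcal/mol: by -1.1 kcal/mol. The median move among 392 steps of its class computed alike is -1.1 kcal/mol; the middle eight tenths reach from -1.6 kcal/mol to -0.5 kcal/mol: this step lies inside that span. The class's median added to the barrier at M06-2X/def2-TZVP estimates the barrier at ωB97M-V/def2-TZVP for a next step computed alike, 0.6 kcal/mol being the allowance: the sum lay that near in eight of ten or more of the steps counted. For this step the sum of 14.4 kcal/mol and the median is 13.3 kcal/mol; the barrier at ωB97M-V/def2-TZVP is 13.3 kcal/mol, 0.0 kcal/mol away, within the allowance; without the median the distance is 1.1 kcal/mol. This step does not belong to the 392 steps counted.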